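At the reactant end of the path two separate molecules lie side by side: `CCC(=O)[N-:2][N+:5](C)=[CH2:1]` and `Br[C:4]#[CH:3]`. In the molecule with the two nitrogen atoms the methylene carbon C1 is drawn with a double bond to the positively charged nitrogen N5, which also bears a methyl group. N5 is bonded in turn to N2, the nitrogen that carries the formal negative charge and the propanoyl group. The three atoms C1, N5 and N2 thus make up a chain whose two ends are free to bond. The other molecule is an alkyne in which C4 bears the bromine atom and C3 bears a hydrogen atom.

The product `CCC(=O)[N:2]1[N:5](C)[CH2:1][C:4](Br)=[CH:3]1` contains a ring of five atoms, and comparison of the drawings shows what has to happen. C1-C4 forms and N2-C3 forms, so the two ends of the chain are joined to the two alkyne carbons. C1-N5 drops to a single bond. C4-C3, drawn triple in the alkyne, is drawn double in the ring. The bromine atom therefore ends on the ring carbon next to the methylene group, and both formal charges are gone.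

The drawings leave several questions open. Does the path run through an intermediate or in one piece? Where on it does the transition state lie, and how high? How far has each of the two new bonds come at that place?

Two conventions are needed for the answers: the bond orders are of Wiberg's kind, in the IAO basis, and unless something else is named, an energy here is an electronic energy at B3LYP-D3(BJ)/def2-SVP in the gas phase, and a barrier is counted from the complex of the two partners. On the shape of the path, the path has a single stage.

The place to examine next is the top of the energy profile, where the two gaps between the partners are the quantities of interest. There, at 28% of the stretch of the path in which the bonds change the electronic energy at B3LYP-D3(BJ)/def2-SVP in the gas phase is 10.5 kcal/mol above the complex of the two partners, with C1-C4 at 2.33 Å (bond order 0.25), N2-C3 at 2.33 Å (0.23). In terms of bond progress, judged by how far the bond changes have come, the transition state is early. The height of this point is a barrier in electronic energy above the complex of the two partners at B3LYP-D3(BJ)/def2-SVP in the gas phase that comes to 10.5 kcal/mol. On the same geometries a second functional yields a barrier in electronic energy above the complex of the two partners at ωB97M-V/def2-TZVP//B3LYP-D3(BJ)/def2-SVP in the gas phase that comes to 13.3 kcal/mol.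

Beyond the top, the question is where each new bond passes the midpoint of its change. For the carbon-carbon contact, C1-C4 reaches half of its change at 44% of the stretch of the path in which the bonds change. For the nitrogen-carbon contact, N2-C3 reaches half of its change at 59% of that stretch.

What remains is the product end, where the ring of the drawing is to be compared with the computed lengths and bond orders of its two new bonds: at 97% of the stretch of the path in which the bonds change the electronic energy at B3LYP-D3(BJ)/def2-SVP in the gas phase is 43.1 kcal/mol below the complex of the two partners, with C1-C4 at 1.53 Å (bond order 0.98), N2-C3 at 1.57 Å (0.98).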